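`COC(=O)[C@H]1[C@H]([N+](=O)[O-])[C@@:4]2(C)[N:3]=[N:6][C@@H:8]1[N:2]=[N:5]2`

Start with the bridgeheads. C4 carries a methyl group and C8 carries a hydrogen. The carbon next to C4 bears the nitro group, and the carbon next to C8 bears the methyl ester. Two nitrogen-nitrogen double bonds span C4 and C8: N3 to N6 on one side, N5 to N2 on the other. The step as drawn: `COC(=O)[C@H]1[C@H]([N+](=O)[O-])[C@@:4]2(C)[N:3]=[N:6][C@@H:8]1[N:2]=[N:5]2>>COC(=O)[C@H]1[C@H]([N+](=O)[O-])[C:4](C)=[N:3][N:6]=[CH:8]1.[N:2]#[N:5]`.

As drawn, from left to right, this step is a retro-Diels-Alder loss of dinitrogen from the bicyclic adduct of an azine and an alkene.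

Reading the drawing, C4-N5 and N2-C8 break, and N2 and N5 leave as dinitrogen. C4-N3 and C8-N6 rise to double bonds, and N6-N3 drops to a single bond. The organic product keeps one ring, and that ring is six-membered.

From the structures alone, the forecaster expected a strongly downhill step. It reasoned that a nitrogen-nitrogen double bond held in a bicyclic frame would become the triple bond of dinitrogen. It also expected a conjugated azadiene to form inside the new ring, and that should add to the driving force. For the barrier, the forecaster pictured an early saddle point. It reasoned that this saddle point would already enjoy stabilisation from the leaving dinitrogen and the forming azadiene. The ester and nitro groups were thought to exert a mild inductive pull on the bridgehead bonds. The methyl group on C4 should give a small push to its bond. The forecaster concluded that dinitrogen should leave readily.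

Now the height of the climb. For these notes, unless the sentence names something else, read every energy as electronic energy at ωB97M-V/def2-TZVP on geometries from B3LYP-D3(BJ)/def2-SVP in the gas phase and every barrier as measured from the reactant at its lowest located minimum. The calculation arrives at an 11.5 kcal/mol barrier above the reactant at its lowest located minimum, in electronic energy at ωB97M-V/def2-TZVP//B3LYP-D3(BJ)/def2-SVP in the gas phase. The blind forecast of 20.0 kcal/mol for the barrier in electronic energy above the reactant at its lowest located minimum at ωB97M-V/def2-TZVP//B3LYP-D3(BJ)/def2-SVP in the gas phase proved 8.5 kcal/mol too high.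

Where does the count begin? The reactant is a single molecule, and the other starting point to try is the minimum at the reactant end of the path. From that point the climb comes to an 11.5 kcal/mol barrier above the minimum at the reactant end of the path, in electronic energy at ωB97M-V/def2-TZVP//B3LYP-D3(BJ)/def2-SVP in the gas phase.

Next, the level of theory. Keeping the structures of the saddle point and of the minima on both sides as B3LYP-D3(BJ)/def2-SVP gave them, the barrier in electronic energy above the reactant at its lowest located minimum in the gas phase is 8.3 kcal/mol at B3LYP-D3(BJ)/def2-SVP, 10.2 kcal/mol at M06-2X/6-311+G(d,p), 11.6 kcal/mol at ωB97X-D/6-311+G(d,p), 11.6 kcal/mol at ωB97X-D/def2-TZVP and 11.5 kcal/mol at ωB97M-V/def2-TZVP. Pairing each level with the geometry's own, from B3LYP-D3(BJ)/def2-SVP to M06-2X/6-311+G(d,p)//B3LYP-D3(BJ)/def2-SVP the barrier, counted from the reactant at its lowest located minimum, rises by 1.9 kcal/mol; both barriers are in electronic energy in the gas phase. The second pairing: from B3LYP-D3(BJ)/def2-SVP to ωB97X-D/6-311+G(d,p)//B3LYP-D3(BJ)/def2-SVP the barrier, counted from the reactant at its lowest located minimum, rises by 3.3 kcal/mol; both barriers are in electronic energy in the gas phase. The third pairing: from B3LYP-D3(BJ)/def2-SVP to ωB97X-D/def2-TZVP//B3LYP-D3(BJ)/def2-SVP the barrier, counted from the reactant at its lowest located minimum, rises by 3.3 kcal/mol; both barriers are in electronic energy in the gas phase.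

Now for where the step leads. The step has a reaction energy that comes to -37.2 kcal/mol between the separate, relaxed molecules of the two sides, in electronic energy at ωB97M-V/def2-TZVP//B3LYP-D3(BJ)/def2-SVP in the gas phase. The blind forecast of -52.0 kcal/mol for the reaction energy in electronic energy between the separate, relaxed molecules of the two sides at ωB97M-V/def2-TZVP//B3LYP-D3(BJ)/def2-SVP in the gas phase proved 14.8 kcal/mol too low. The path itself shows a reaction energy that comes to -39.9 kcal/mol between the minima at the two ends of the path, in electronic energy at ωB97M-V/def2-TZVP//B3LYP-D3(BJ)/def2-SVP in the gas phase. The same path also shows a reaction energy that comes to -37.5 kcal/mol between the minima at the two ends of the path, in electronic energy at B3LYP-D3(BJ)/def2-SVP in the gas phase.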